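`Br[C:2]#[N+:4][O-:6].C=CCN1C(=O)[CH:8]=[CH:5]C1=O`

I start with the ring of reacting atoms at the saddle point. It has five members: C2, N4 and O6 come from `Br[C:2]#[N+:4][O-:6]`, and C8 and C5 come from `C=CCN1C(=O)[CH:8]=[CH:5]C1=O`. I trace it round. C2 is bonded to N4, N4 to O6. O6 reaches for C5. C5 is bonded to C8, and C8 reaches back for C2. That closes the loop.

Now the bonds, one at a time. C2-C8 forms. O6-C5 forms. Those are the two new bonds. C2-N4 is drawn triple in the reactant and double in the product. C8-C5 drops to a single bond. The bromine stays on C2. The allyl group on the imide nitrogen is untouched, and so are both carbonyl groups. The product is `C=CCN1C(=O)[C@H:8]2[C:2](Br)=[N:4][O:6][C@H:5]2C1=O`, in which a new ring shares the C8-C5 edge with the imide ring.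

I commit to that picture. All structures, the saddle point and the minima on both sides, were optimised at B3LYP-D3(BJ)/def2-SVP. The other levels only re-evaluate the energy on those structures.

What is open? How high is the barrier at the level of the geometries? What do the other two levels make of it? How far does each number stand from the starting one? And what does the reaction energy come to?

One convention before any energy: unless something else is named, an energy here is an electronic energy at B3LYP-D3(BJ)/def2-SVP in the gas phase, and a barrier is counted from the separated molecules.

I take the geometry's own level as my reference. For the climb to the saddle point the calculation finds a barrier in electronic energy above the separated molecules at B3LYP-D3(BJ)/def2-SVP in the gas phase that comes to 1.1 kcal/mol. For the whole step it returns a reaction energy of -48.9 kcal/mol in electronic energy between the separate, relaxed molecules of the two sides at B3LYP-D3(BJ)/def2-SVP in the gas phase.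

Next level, a new name and a new basis set at once. The single points yield a barrier in electronic energy above the separated molecules at PBE0-D3(BJ)/def2-TZVP//B3LYP-D3(BJ)/def2-SVP in the gas phase that comes to 4.2 kcal/mol. As for the shift, in electronic energy in the gas phase, the change from B3LYP-D3(BJ)/def2-SVP to PBE0-D3(BJ)/def2-TZVP//B3LYP-D3(BJ)/def2-SVP raises the barrier, counted from the separated molecules, by 3.1 kcal/mol. Across the step I get a reaction energy of -53.0 kcal/mol in electronic energy between the separate, relaxed molecules of the two sides at PBE0-D3(BJ)/def2-TZVP//B3LYP-D3(BJ)/def2-SVP in the gas phase.

Third level, same procedure. Here I note a barrier in electronic energy above the separated molecules at ωB97M-V/def2-TZVP//B3LYP-D3(BJ)/def2-SVP in the gas phase that comes to 6.5 kcal/mol. The product side comes with a reaction energy of -55.6 kcal/mol in electronic energy between the separate, relaxed molecules of the two sides at ωB97M-V/def2-TZVP//B3LYP-D3(BJ)/def2-SVP in the gas phase. Against my reference, in electronic energy in the gas phase, the change from B3LYP-D3(BJ)/def2-SVP to ωB97M-V/def2-TZVP//B3LYP-D3(BJ)/def2-SVP raises the barrier, counted from the separated molecules, by 5.5 kcal/mol.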